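In the reaction `C[Si](C)(C)C[C:8]#[N+:6][N-:5][CH:1]=[CH2:7]>>C[Si](C)(C)C[C:8]1=[N:6][N:5]=[CH:1][CH2:7]1`, a trimethylsilylmethyl group sits on C8 and a vinyl group, made up of C1 and C7, sits on N5. As drawn, from left to right, this step is a 1,5-electrocyclisation of an N-vinyl nitrile imine. The reactant `[CH2:7]=[CH:1][N-:5][N+:6]#[C:8]C[Si](C)(C)C` is an open chain of five reacting atoms, running C8, N6, N5, C1, C7. C8 bears no hydrogen; its one substituent is the methylene carbon that links it to silicon. The silicon atom carries three methyl groups and stands outside the reacting chain, joined to C8 only through that methylene carbon. N6 carries the formal positive charge and N5 the formal negative charge. These two nitrogen atoms are neighbours in the chain, and neither bears a hydrogen. C8-N6 is drawn as a triple bond. C1 bears one hydrogen and C7 two hydrogens, and C1-C7 is drawn as a double bond. C8 and C7 are the two ends of the chain, with three atoms between them and no bond joining them in the reactant. One bond forms in this step: C8-C7, which joins the two ends, so a ring closes. No drawn bond breaks. C1-C7 drops to a single bond. N5-C1 rises to a double bond. C8-N6 is reduced from a triple bond to a double bond. The silicon atom, its methyl groups and the linking methylene carbon keep their drawn bonds on both sides of the reaction. The product `C[Si](C)(C)C[C:8]1=[N:6][N:5]=[CH:1][CH2:7]1` is an uncharged five-membered ring: C7 is now a ring methylene joined to C8 and C1, C1 is a ring carbon with one hydrogen, and C8 still bears the trimethylsilylmethyl group. B3LYP-D3(BJ)/def2-SVP, gas phase, for energies, geometries and harmonic frequencies alike; in this class one molecule passes through the saddle point, and both barriers count from the reactant at its lowest located minimum. Vibrations keep half a quantum each even at absolute zero: the zero-point energy; its change on the way to the saddle point goes into the barrier. This reaction's barrier: 16.7 kcal/mol in electronic energy, 16.0 kcal/mol with zero-point energy; the correction is -0.7 kcal/mol. 99 reactions counted for the class: a median correction of -0.7 kcal/mol, four in five between -0.8 kcal/mol and -0.5 kcal/mol. A margin of 0.2 kcal/mol around the electronic barrier less 0.7 kcal/mol took in at least four in five of these reactions: keep it for a further reaction. For this reaction the median correction gives 16.0 kcal/mol, the computed barrier 16.0 kcal/mol: a gap of 0.0 kcal/mol, inside the margin.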